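`C[C:4](=O)[O:7]/[CH:1]=[C:2](/CC#N)[C:5](C)=[O:6]>>C[C:4](=O)[O:6]/[C:5](C)=[C:2](/CC#N)[CH:1]=[O:7]`

`COC/[C:2](=[CH:1]/[O:7][C:4](C)=O)[C:5](C)=[O:6]>>COC/[C:2]([CH:1]=[O:7])=[C:5](\C)[O:6][C:4](C)=O`

The two reactions drawn here belong to one class: read from left to right, each is a 1,5-shift of an acyl group between the two oxygens of an enol ester of a 1,3-dicarbonyl compound.

The cyanomethyl member and the methoxymethyl member share their whole reacting frame. In each, C1 is an alkene carbon with one hydrogen and the ester oxygen O7, and O7 carries the acyl carbon C4, the carbonyl carbon of an acetate. C1 is double-bonded to C2, and C2 is bonded to C5, a ketone carbon that holds a methyl group and the carbonyl oxygen O6. The acyl group changes oxygens: the O6-C4 bond forms and the O7-C4 bond breaks. Along the chain, C1-O7 rises to a double bond, C2-C1 drops to a single bond, C5-C2 rises to a double bond and O6-C5 drops to a single bond. The one group that is changed sits on C2: a cyanomethyl group in the cyanomethyl member, a methoxymethyl group in the methoxymethyl member. C2 gains and loses no neighbour in either reaction; it stands next to C1 and C5, and two bonds from each oxygen. Each product is an aldehyde at C1, with O7 as its carbonyl oxygen, and an enol acetate at C5, where O6 now carries the acyl group, and C2 still holds the changed group.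

At 1.0 kcal/mol or less a gap counts as too close to call; for either member a barrier is the height above the reactant at its lowest located minimum; no structure is optimised anew for either level: the geometries are those of B3LYP-D3(BJ)/def2-SVP; the kind of energy and the medium stay the same throughout: electronic energy, in the gas phase.

The barriers at B3LYP-D3(BJ)/def2-SVP are 18.0 kcal/mol for the cyanomethyl member and 16.0 kcal/mol for the methoxymethyl member: the methoxymethyl member has the lower one, by 2.0 kcal/mol.

The cyanomethyl member comes to a barrier of 20.0 kcal/mol at ωB97M-V/def2-TZVP, the methoxymethyl member to one of 18.1 kcal/mol: the methoxymethyl member has the lower one, by 1.9 kcal/mol.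

Set against B3LYP-D3(BJ)/def2-SVP, ωB97M-V/def2-TZVP moves the cyanomethyl member's barrier by +2.0 kcal/mol and the methoxymethyl member's by +2.1 kcal/mol; the methoxymethyl member's barrier less the cyanomethyl member's makes a gap of -2.0 kcal/mol before the change and of -1.9 kcal/mol after, a move of 0.1 kcal/mol.

Among 311 counted pairs that 235 reactions of the class form, a gap moves by 0.4 kcal/mol in the median where a barrier moves by 1.9 kcal/mol (sizes alone), and by 0.8 kcal/mol or less in eight pairs of ten; the order that is called at B3LYP-D3(BJ)/def2-SVP, in 175 pairs, stands at ωB97M-V/def2-TZVP in 146, is turned round in none and is too close to call in 29; the count holds this pair too.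

For a further pair of this class, carry the gap over from B3LYP-D3(BJ)/def2-SVP to ωB97M-V/def2-TZVP unchanged and allow 0.8 kcal/mol, which covers eight cases of ten; the barriers themselves move at least twice as far: 1.9 kcal/mol in the median against 0.4 kcal/mol; how true either level is lies outside these numbers.

The gap of this pair moves by 0.1 kcal/mol, which lies within the 0.8 kcal/mol of eight in ten; and the order stands: the lower barrier is the methoxymethyl member's at B3LYP-D3(BJ)/def2-SVP and at ωB97M-V/def2-TZVP.

How often such an estimate holds was counted on some computed cases of the class; for further cases it may hold less often.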